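The two molecules are `C=C/[CH:3]=[N+:6](/C)[O-:5]` and `C[C:1]#[CH:9]`. In the first, C3 carries a vinyl group and a hydrogen and is drawn with a double bond to N6. N6 bears a methyl group and the formal positive charge, and its neighbour O5 bears the formal negative charge. In the second, C1 carries a methyl group, while C9 is the end of the triple bond that holds only a hydrogen.

What has to change to reach `C=C[C@@H:3]1[N:6](C)[O:5][C:1](C)=[CH:9]1`? C3-C9 forms and O5-C1 forms. C3-N6 drops to a single bond, and the triple bond C9-C1 is drawn as a double bond in the product. The formal charges on N6 and O5 are gone. The product as drawn holds a ring of five atoms, with the vinyl group still on C3 and the methyl group on the ring carbon next to oxygen.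

What does the saddle point look like? The reacting atoms C3, N6, O5, C1 and C9 form a ring of five atoms there. The saddle point and the minima on both sides were optimised at B3LYP-D3(BJ)/def2-SVP in the gas phase; each of the other levels is a single point on those geometries.

How high is the barrier, and what does the number become when the level is exchanged? One convention is needed beforehand: unless something else is named, an energy here is an electronic energy at B3LYP-D3(BJ)/def2-SVP in the gas phase, and a barrier is counted from the separated molecules.

The shifts are told ahead of the barriers, starting with the levels whose names stand nearest to the geometry's own. In electronic energy in the gas phase, the change from B3LYP-D3(BJ)/def2-SVP to B3LYP/def2-SVP//B3LYP-D3(BJ)/def2-SVP raises the barrier, counted from the separated molecules, by 6.6 kcal/mol. With the other basis set under the same name, in electronic energy in the gas phase, the change from B3LYP-D3(BJ)/def2-SVP to B3LYP/6-31G(d)//B3LYP-D3(BJ)/def2-SVP raises the barrier, counted from the separated molecules, by 5.7 kcal/mol (this shift includes the effect of dropping the dispersion correction).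

What do the two levels of the next family do? In electronic energy in the gas phase, the change from B3LYP-D3(BJ)/def2-SVP to M06-2X/6-311+G(d,p)//B3LYP-D3(BJ)/def2-SVP raises the barrier, counted from the separated molecules, by 3.4 kcal/mol. For its partner, in electronic energy in the gas phase, the change from B3LYP-D3(BJ)/def2-SVP to M06-2X/def2-TZVP//B3LYP-D3(BJ)/def2-SVP raises the barrier, counted from the separated molecules, by 5.1 kcal/mol.

One level remains. In electronic energy in the gas phase, the change from B3LYP-D3(BJ)/def2-SVP to ωB97X-D/6-311+G(d,p)//B3LYP-D3(BJ)/def2-SVP raises the barrier, counted from the separated molecules, by 5.1 kcal/mol.

Which barriers stand behind these shifts? At the geometry's own level the calculation finds an 11.7 kcal/mol barrier in electronic energy above the separated molecules at B3LYP-D3(BJ)/def2-SVP in the gas phase. The single points then yield an 18.3 kcal/mol barrier in electronic energy above the separated molecules at B3LYP/def2-SVP//B3LYP-D3(BJ)/def2-SVP in the gas phase and a 17.4 kcal/mol barrier in electronic energy above the separated molecules at B3LYP/6-31G(d)//B3LYP-D3(BJ)/def2-SVP in the gas phase. The next family has a 15.1 kcal/mol barrier in electronic energy above the separated molecules at M06-2X/6-311+G(d,p)//B3LYP-D3(BJ)/def2-SVP in the gas phase and a 16.8 kcal/mol barrier in electronic energy above the separated molecules at M06-2X/def2-TZVP//B3LYP-D3(BJ)/def2-SVP in the gas phase. The remaining level comes to a 16.7 kcal/mol barrier in electronic energy above the separated molecules at ωB97X-D/6-311+G(d,p)//B3LYP-D3(BJ)/def2-SVP in the gas phase.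

And what separates the two sides of the step? The ring closure has, computed at the geometry's own level, a reaction energy of -43.1 kcal/mol in electronic energy between the separate, relaxed molecules of the two sides at B3LYP-D3(BJ)/def2-SVP in the gas phase. The two related single points show a reaction energy of -37.6 kcal/mol in electronic energy between the separate, relaxed molecules of the two sides at B3LYP/def2-SVP//B3LYP-D3(BJ)/def2-SVP in the gas phase and a reaction energy of -39.4 kcal/mol in electronic energy between the separate, relaxed molecules of the two sides at B3LYP/6-31G(d)//B3LYP-D3(BJ)/def2-SVP in the gas phase. Next come a reaction energy of -44.1 kcal/mol in electronic energy between the separate, relaxed molecules of the two sides at M06-2X/6-311+G(d,p)//B3LYP-D3(BJ)/def2-SVP in the gas phase and a reaction energy of -42.8 kcal/mol in electronic energy between the separate, relaxed molecules of the two sides at M06-2X/def2-TZVP//B3LYP-D3(BJ)/def2-SVP in the gas phase. The series closes with a reaction energy of -43.7 kcal/mol in electronic energy between the separate, relaxed molecules of the two sides at ωB97X-D/6-311+G(d,p)//B3LYP-D3(BJ)/def2-SVP in the gas phase.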